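`CC(C)O[C:7]1=[CH:5][C:3](=O)[C@@H:9]1C>>CC(C)O/[C:7]([CH:5]=[C:3]=O)=[CH:9]/C`

`C[C@@H:9]1[C:3](=O)[CH:5]=[C:7]1c1c(F)c(F)c(F)c(F)c1F>>C/[CH:9]=[C:7](/c1c(F)c(F)c(F)c(F)c1F)[CH:5]=[C:3]=O`

Read from left to right, both reactions drawn here are of one class: each is an electrocyclic ring opening of a cyclobutenone to a vinylketene.

The two structures differ in one group, the substituent on C7: the isopropoxy member carries an isopropoxy group there, attached through its oxygen, and the pentafluorophenyl member carries a pentafluorophenyl ring, attached through a ring carbon. Each reactant is built on a four-membered carbocycle with a ketone and a double bond in the ring. In both members the ring runs C3, C5, C7, C9: C3 is the carbonyl carbon, C5 bears a hydrogen and is doubly bonded to C7, and C9 is a stereocentre bearing a methyl group and a hydrogen. One bond breaks, C3-C9, and no bond forms between atoms that were apart in the reactant, so the ring opens into a chain. In the same step C3-C5 rises to a double bond, C7-C9 rises to a double bond, and C5-C7 drops to a single bond. The changed group stands on C7, which is next to C9, one end of the breaking bond; C7 itself keeps both of its ring neighbours. Each product is an open-chain vinylketene, with the ketene unit at C3 and C5 and the methyl group on the alkene carbon C9. The isopropoxy member gives the isopropoxy-substituted vinylketene, the pentafluorophenyl member the pentafluorophenyl-substituted one.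

Which barrier is the lower is said only for gaps over 1.0 kcal/mol; the numbers compared are electronic energies in the gas phase; a barrier means, for both members, the height above the reactant at its lowest located minimum; both levels use one set of geometries, optimised at B3LYP-D3(BJ)/def2-SVP. At B3LYP-D3(BJ)/def2-SVP one finds a barrier of 27.0 kcal/mol for the isopropoxy member and of 30.7 kcal/mol for the pentafluorophenyl member: the two lie 3.7 kcal/mol apart, and the isopropoxy member has the lower barrier. The barriers at ωB97M-V/def2-TZVP are 30.4 kcal/mol for the isopropoxy member and 33.7 kcal/mol for the pentafluorophenyl member; the gap is 3.3 kcal/mol, and the lower barrier is the isopropoxy member's. With the change of level the isopropoxy member's barrier moves by +3.4 kcal/mol and the pentafluorophenyl member's by +3.0 kcal/mol; taken as the pentafluorophenyl member's barrier less the isopropoxy member's, the gap is +3.7 kcal/mol at B3LYP-D3(BJ)/def2-SVP and +3.3 kcal/mol at ωB97M-V/def2-TZVP, a move of 0.4 kcal/mol. Among 350 counted pairs that 307 reactions of the class form, the same change of level moves a barrier by 3.1 kcal/mol in the median and a pair's gap by 0.5 kcal/mol, sizes without sign; eight of ten gaps move by 0.9 kcal/mol or less; 237 of the pairs have a gap that is called at B3LYP-D3(BJ)/def2-SVP: at ωB97M-V/def2-TZVP the order is kept in 192 of these, turned round in none and too close to call in 45; this pair is among those counted. Where a further pair of the class comes in, what the gap is at B3LYP-D3(BJ)/def2-SVP serves as the estimate at ωB97M-V/def2-TZVP, and eight of ten stay within 0.9 kcal/mol of that; a barrier by itself moves by 3.1 kcal/mol in the median, at least twice as far as a gap (0.5 kcal/mol); the 0.9 kcal/mol comes from the spread of the gaps' moves and says nothing of the error of either level. This pair's gap moves by 0.4 kcal/mol, within the allowance of 0.9 kcal/mol; and the order stands: the lower barrier is the isopropoxy member's at B3LYP-D3(BJ)/def2-SVP and at ωB97M-V/def2-TZVP.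

How often such an estimate holds was counted on some computed cases of the class; for further cases it may hold less often.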